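I start from the drawing: `CN(C)[C:6](=[S:9])[O:1][CH2:3]/[CH:5]=[CH:8]/c1cccc(F)c1>>CN(C)[C:6]([S:9][C@@H:8](c1cccc(F)c1)[CH:5]=[CH2:3])=[O:1]`. S9-C8 has to form and O1-C3 has to break. I lay out the chain: S9, C6, O1, C3, C5, C8. S9 and C8 are its two ends, and O1-C3 sits in its middle. On the left, S9 is the doubly bonded atom on C6, and O1 links C6 to the three-carbon unit C3, C5, C8. On the right, O1 is the doubly bonded atom on C6, and S9 links C6 to C8. The bonds in between change as well. C6-O1 rises to a double bond. S9-C6 drops to a single bond. C3-C5 rises to a double bond. C5-C8 drops to a single bond. The dimethylamino group stays on C6. The fluorophenyl ring stays on C8. C3 begins as a methylene group carrying O1 and ends as the open end of a vinyl group.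

The step drawn here, read from left to right, is a [3,3] rearrangement of an O-allylic thiono compound to the S-allylic thiolo compound, drawn as one step.

I commit to that one step. At the saddle point, the reacting atoms form a ring of six atoms, a chair.

Three questions stay open. How high is this saddle point above the reactant? What energy separates the two minima? How far do those numbers differ from level to level?

I fix the structures now: the saddle point and the minima on both sides were optimised at B3LYP-D3(BJ)/def2-SVP. Every other level is a single point on those structures. The level is B3LYP-D3(BJ)/def2-SVP in the gas phase, the energies are given in electronic energy and a barrier is counted from the reactant at its lowest located minimum, unless something else is named.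

I take the geometry's own level to begin with. The calculation arrives at a barrier that comes to 26.9 kcal/mol above the reactant at its lowest located minimum, in electronic energy at B3LYP-D3(BJ)/def2-SVP in the gas phase. For the two ends of the step, I note a reaction energy of -5.9 kcal/mol between the reactant and the product, each at its lowest located minimum, in electronic energy at B3LYP-D3(BJ)/def2-SVP in the gas phase.

Next comes the dispersion term. At B3LYP-D3(BJ)/def2-SVP, in electronic energy, the D3(BJ) dispersion term lowers the barrier, counted from the reactant at its lowest located minimum, by 3.1 kcal/mol. Taking that term away leaves a barrier that comes to 30.0 kcal/mol above the reactant at its lowest located minimum, in electronic energy at B3LYP/def2-SVP//B3LYP-D3(BJ)/def2-SVP in the gas phase. The two ends then stand at a reaction energy of -3.7 kcal/mol between the reactant and the product, each at its lowest located minimum, in electronic energy at B3LYP/def2-SVP//B3LYP-D3(BJ)/def2-SVP in the gas phase.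

Now I change the functional and keep the basis set. This level brings a barrier that comes to 34.4 kcal/mol above the reactant at its lowest located minimum, in electronic energy at ωB97X-D/def2-SVP//B3LYP-D3(BJ)/def2-SVP in the gas phase. Beside it I write a reaction energy of -6.0 kcal/mol between the reactant and the product, each at its lowest located minimum, in electronic energy at ωB97X-D/def2-SVP//B3LYP-D3(BJ)/def2-SVP in the gas phase. In electronic energy in the gas phase, the change from B3LYP-D3(BJ)/def2-SVP to ωB97X-D/def2-SVP//B3LYP-D3(BJ)/def2-SVP raises the barrier, counted from the reactant at its lowest located minimum, by 7.5 kcal/mol.

One level remains, and it changes the basis set too. Here I find a barrier that comes to 33.3 kcal/mol above the reactant at its lowest located minimum, in electronic energy at M06-2X/6-311+G(d,p)//B3LYP-D3(BJ)/def2-SVP in the gas phase. The two ends stand at a reaction energy of -7.1 kcal/mol between the reactant and the product, each at its lowest located minimum, in electronic energy at M06-2X/6-311+G(d,p)//B3LYP-D3(BJ)/def2-SVP in the gas phase. In electronic energy in the gas phase, the change from B3LYP-D3(BJ)/def2-SVP to M06-2X/6-311+G(d,p)//B3LYP-D3(BJ)/def2-SVP raises the barrier, counted from the reactant at its lowest located minimum, by 6.4 kcal/mol.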